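Let us begin with what is drawn on the board: `COC(=O)[C:9]#[N+:5][O-:8].COc1ccc([N:6]=[C:2]=O)cc1>>COC(=O)[c:9]1[n:5][o:8][c:2](=O)[n:6]1-c1ccc(OC)cc1`. In the left partner, C9 carries the ester group and is triple-bonded to N5, and N5 bears O8. In the right partner, N6 carries the methoxyphenyl ring and is double-bonded to C2, and C2 has an oxygen of its own. The step drawn here, read from left to right, is a 1,3-dipolar cycloaddition of a nitrile oxide to an isocyanate. Two bonds form, C9-N6 and O8-C2. The product holds a ring of five atoms, and the ester group and the methoxyphenyl ring end up on neighbouring ring atoms, C9 and N6.

So there is one saddle point between these two ends. How high is it? And what do we mean by high: which kind of energy do we quote, and where do we start counting?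

We need a convention here: unless something else is named, an energy here is an electronic energy at ωB97M-V/def2-TZVP on geometries from B3LYP-D3(BJ)/def2-SVP in the gas phase and a barrier is counted from the separated molecules. On that footing, the calculation has a barrier of 21.4 kcal/mol in electronic energy above the separated molecules at ωB97M-V/def2-TZVP//B3LYP-D3(BJ)/def2-SVP in the gas phase.

Now we walk along the kinds of energy, one at a time. The first entry on our list is a barrier of 21.4 kcal/mol in electronic energy with zero-point energy above the separated molecules at ωB97M-V/def2-TZVP//B3LYP-D3(BJ)/def2-SVP in the gas phase. Next we write a barrier of 21.3 kcal/mol in enthalpy above the separated molecules at ωB97M-V/def2-TZVP//B3LYP-D3(BJ)/def2-SVP in the gas phase. For free energy, the board carries a barrier of 33.0 kcal/mol in free energy (harmonic, 1 atm) above the separated molecules at ωB97M-V/def2-TZVP//B3LYP-D3(BJ)/def2-SVP in the gas phase.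

The soft vibrations can be handled another way. Grimme's treatment gives each vibration an entropy between that of a harmonic oscillator and that of a free rotor, the softer the vibration the closer to the rotor, while zero-point energy and enthalpy stay harmonic. That treatment leaves us with a barrier of 34.8 kcal/mol in free energy (low modes after Grimme, 1 atm) above the separated molecules at ωB97M-V/def2-TZVP//B3LYP-D3(BJ)/def2-SVP in the gas phase.

The standard state is the remaining choice. The harmonic free energy now reads as a barrier of 31.1 kcal/mol in free energy (harmonic, 1 M) above the separated molecules at ωB97M-V/def2-TZVP//B3LYP-D3(BJ)/def2-SVP in the gas phase. Beside it we put a barrier of 32.9 kcal/mol in free energy (low modes after Grimme, 1 M) above the separated molecules at ωB97M-V/def2-TZVP//B3LYP-D3(BJ)/def2-SVP in the gas phase.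

Up to now, every count has begun at the separated molecules. The two partners also form a complex, and that minimum is a starting point of its own. From there, the calculation has a barrier of 29.4 kcal/mol in electronic energy above the complex of the two partners at ωB97M-V/def2-TZVP//B3LYP-D3(BJ)/def2-SVP in the gas phase. For the free energy, we write a barrier of 28.3 kcal/mol in free energy (harmonic, 1 M) above the complex of the two partners at ωB97M-V/def2-TZVP//B3LYP-D3(BJ)/def2-SVP in the gas phase.

How far apart do the two zeros lie? Counted from the complex of the two partners the barrier in electronic energy at B3LYP-D3(BJ)/def2-SVP in the gas phase is 10.5 kcal/mol higher than counted from the separated molecules. The depth of the complex is no sharp number here: in a double-zeta basis close partners borrow each other's basis functions, and that lowers both the complex and the transition state by a few kcal/mol against the separated molecules.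

Where does the step lead? The ring closure has a reaction energy that comes to -47.0 kcal/mol in electronic energy between the minima at the two ends of the path at ωB97M-V/def2-TZVP//B3LYP-D3(BJ)/def2-SVP in the gas phase. We also note a reaction energy that comes to -36.5 kcal/mol in electronic energy between the minima at the two ends of the path at B3LYP-D3(BJ)/def2-SVP in the gas phase.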